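`COC(=O)CC[C:3](=[O:5])[CH2:7][SiH3:2]>>COC(=O)CC[C:3]([O:5][SiH3:2])=[CH2:7]`

`CC(=O)OCC[C:3](=[O:5])[CH2:7][SiH3:2]>>CC(=O)OCC[C:3]([O:5][SiH3:2])=[CH2:7]`

As drawn, from left to right, either reaction is a 1,3-shift of a silyl group from carbon to oxygen.

Both reactants contain the same reacting unit: a ketone with carbonyl carbon C3 and oxygen O5, whose methylene neighbour C7 carries a silyl group through Si2. In both reactions the Si2-O5 bond forms and the Si2-C7 bond breaks. C3-O5 drops to a single bond, and C7-C3 rises to a double bond. The remaining substituent on C3 is a chain methylene carbon, common to both molecules and outside the reacting atoms. This methylene carries the one group that is changed, which places one carbon between that group and C3. In the (methoxycarbonyl)methyl member the group is a methylene bonded to the carbonyl carbon of a methyl ester. In the acetoxymethyl member it is a methylene bonded to the single-bonded oxygen of an acetate ester. The two groups contain the same atoms, joined in a different order, and each molecule therefore holds an ester beside its ketone. Each product is a silyl enol ether that keeps the side chain of its reactant unaltered.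

The geometries come from B3LYP-D3(BJ)/def2-SVP for both kinds of energy, the harmonic frequencies from the same level; the zero of both barriers is the reactant at its lowest located minimum; gaps of 1.0 kcal/mol or less are left uncalled; the barriers are told at B3LYP-D3(BJ)/def2-SVP, in the gas phase, all of them; 298.15 K and 1 atm, ideal gas, are the conditions of the free energies.

In electronic energy the calculation gives 32.2 kcal/mol for the (methoxycarbonyl)methyl member and 31.4 kcal/mol for the acetoxymethyl member; the gap, 0.8 kcal/mol, is too close to call.

For the (methoxycarbonyl)methyl member the barrier in free energy is 32.6 kcal/mol, for the acetoxymethyl member it is 31.1 kcal/mol; the acetoxymethyl member's is the lower by 1.5 kcal/mol.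

Between electronic energy and free energy the two barriers move by +0.4 kcal/mol (the (methoxycarbonyl)methyl member) and -0.3 kcal/mol (the acetoxymethyl member); the gap, the acetoxymethyl member's barrier less the (methoxycarbonyl)methyl member's, goes from -0.8 kcal/mol to -1.5 kcal/mol: a move of 0.7 kcal/mol.

Over 196 counted pairs, made of 185 reactions of this class, barriers move by 0.4 kcal/mol in the median, gaps by 0.5 kcal/mol, each taken without its sign; in eight of ten pairs the gap moves by 0.9 kcal/mol at most; 127 of the pairs have a gap that is called in electronic energy: in free energy the order is kept in 105 of these, turned round in none and too close to call in 22; this pair is among those counted.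

For a further pair of this class, carry the gap over from electronic energy to free energy unchanged and allow 0.9 kcal/mol, which covers eight cases of ten; a barrier by itself moves by 0.4 kcal/mol in the median, no further than a gap (0.5 kcal/mol); how true the harmonic treatment is lies outside these numbers.

Worked on this pair: a move of 0.7 kcal/mol, within the 0.9 kcal/mol that eight of ten keep; in electronic energy the two are too close to call; in free energy the acetoxymethyl member has the lower barrier.

How often such an estimate holds was counted on some computed cases of the class; for further cases it may hold less often.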